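How high is the barrier for this turn? I go to the drawing before I answer.

`[N:1]([CH2:2]CCC)([C:5](=[O:3])[N:4]1CCN2[C@@H](C1)C(=O)N([C@H]1C[C@@H]1c1ccccc1)C2=O)[CH2:6]CCC`

I want numbers for this molecule, and I know where they come from. Behind both geometries and energies stands a neural network potential named OrbMol v2. I read the structure from the middle outward. C5 carries O3 as a carbonyl and sits between N1 and N4. N1 carries two butyl chains, one starting at C2 and one starting at C6. N4 sits in a ring of six atoms, and that ring shares an edge with a hydantoin ring. The hydantoin nitrogen between the two carbonyls holds a cyclopropane ring, and that ring holds a phenyl group. Neither nitrogen of the central unit carries a hydrogen atom. No bond forms or breaks: this is a rotation about the bond from carbon to nitrogen in a urea. The moving part is C5-N1. The two butyl chains swing about it as a pair, and the fused rings hang on the far side of C5.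

The drawing leaves me several questions. Which butyl chain stands beside O3, and does that change? How far does each torsion travel? Does C5-N1 stretch on the way up? Does the ring side stay still, or does it join in? Does N1 keep its shape at the top of the path? Where does the end lie? The potential stands in for ωB97M-V/def2-TZVPD.

I take the carbonyl oxygen first. The side of O3 is held by C2 before the turn and by C6 after the turn. At the transition state the torsion angle O3-C5-N1-C6 comes to 72°; it is about 145° before the turn and about 5° after the turn. The torsion angle O3-C5-N1-C2 moves from about -10° before the turn to -59° in the transition structure and to about -140° after the turn.

I move on to the bonds. Before the turn C5-N1 is 1.36 Å, at the saddle point 1.42 Å, after the turn 1.38 Å. At the transition state C5-O3 reads 1.22 Å; it is 1.23 Å before the turn and 1.22 Å after the turn. C5-N4 passes from 1.40 Å through 1.37 Å at the saddle to 1.40 Å. The group joined through C5-N4 turns as well.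

Now the last question of shape. At the saddle point the angle sum at N1 comes to about 340°; it is 356° before the turn and 352° after the turn. At the transition state both groups on N1 lean toward O3, one on each face of the carbonyl plane.

That leaves the energies. Values are gas-phase electronic energy, measured from the starting minimum. I find a climb of 6.8 kcal/mol to the saddle point. The path was traced from one initial conformer. The end lies at 0.7 kcal/mol against the start, which counts as level. Just one of the two paths over the top was followed.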